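Bonds to make in `CN(C)C(=O)[CH:1]=[N+:6]=[N-:3].[CH2:8]=[S:5]>>CN(C)C(=O)[C@H:1]1[N:6]=[N:3][CH2:8][S:5]1`: C1-S5 and N3-C8. As drawn, from left to right, this step is a 1,3-dipolar cycloaddition of a diazo compound to a thiocarbonyl group.

Left side, the diazo compound `CN(C)C(=O)[CH:1]=[N+:6]=[N-:3]`: C1 carries one hydrogen and the carbonyl carbon of a dimethylamide group, and it is double-bonded to N6, the central nitrogen, which has the formal plus charge. N3, the terminal nitrogen, has the formal minus charge. The partner is `[CH2:8]=[S:5]`: C8 is a methylene carbon double-bonded to S5, and nothing else is attached to either atom. Right side, one molecule, `CN(C)C(=O)[C@H:1]1[N:6]=[N:3][CH2:8][S:5]1`, a five-membered ring running C1, N6, N3, C8, S5 and back to C1, with no formal charges and a double bond between N6 and N3. C1-N6 drops to a single bond, and S5-C8 drops to a single bond. No atom leaves either partner. In the product C1 has four different neighbours: hydrogen, the amide carbonyl carbon, N6 and S5. It is a stereocentre, drawn as one configuration. C8 is the ring methylene between N3 and S5, and S5 is a ring sulfur bonded to two carbons.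

By reaction energy is meant the difference between the separate, relaxed molecules of the two sides; both levels are run on one set of geometries, from B3LYP-D3(BJ)/def2-SVP; electronic energies in the gas phase are used throughout. For this step the calculation gives a reaction energy of -30.5 kcal/mol at M06-2X/def2-TZVP and of -33.1 kcal/mol at ωB97M-V/def2-TZVP; that is a shift of -2.6 kcal/mol. Within the class, over 71 counted steps, the median shift is -3.3 kcal/mol and eight of ten fall between -4.0 kcal/mol and -2.6 kcal/mol; this step, one of those counted, lies at the upper end of that span. For a further step of this class, the reaction energy at ωB97M-V/def2-TZVP is estimated as the one at M06-2X/def2-TZVP less 3.3 kcal/mol, with a margin of 0.7 kcal/mol, as far as that span reaches from the median; the margin is on the shift between the two levels alone, not on how accurate either level is. Applied to this step, the rule turns -30.5 kcal/mol into -33.8 kcal/mol (less 3.3 kcal/mol); the value computed at ωB97M-V/def2-TZVP is -33.1 kcal/mol, 0.7 kcal/mol away, inside the margin.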